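In `C[C@H](N[CH:8]=[O:4])[CH2:1][OH:6]>>C[C@H](N[CH2:8][OH:4])[CH:1]=[O:6]`, the bonds to be made are C8-H1 and O4-H6, and the bonds to be broken are C1-H1 and O6-H6. A carbon-hydrogen bond forms, a hydrogen-oxygen bond forms, a carbon-hydrogen bond breaks, a hydrogen-oxygen bond breaks, a carbon-oxygen single bond becomes a double bond and a carbon-oxygen double bond becomes a single bond: this step and the other members of its class, steps that start from one molecule, taken from two public data sets and computed anew, share this pattern of bonds. In the steps of one class the same bonds change and the same ones share an atom; the members have at most 10 non-hydrogen atoms. The reactant, `C[C@@H]([CH2:1][OH:6])N[CH:8]=[O:4]`, is an open chain with a single stereocentre, a carbon that bears a methyl group, a hydrogen, the nitrogen and C1. One arm of this carbon ends in a primary alcohol: C1 carries H1, a second hydrogen and O6, and O6 carries H6. The other arm is a formamide group: the nitrogen bears one hydrogen and is joined to C8, and C8 carries its own hydrogen and a double bond to O4. Two atoms, the stereocentre and the nitrogen, lie between C1 and C8. At the saddle point the reacting atoms form a ring of six atoms: C1, H1, C8, O4, H6 and O6. The product is `C[C@@H]([CH:1]=[O:6])N[CH2:8][OH:4]`. In it, C1-O6 rises to a double bond, and C1 is now an aldehyde carbon with one hydrogen. C8-O4 drops to a single bond, and C8, still on the nitrogen, now bears two hydrogens and a hydroxyl group. The two barriers told here count from the minimum at the reactant end of the path; in this class one molecule passes through the saddle point; all at B3LYP-D3(BJ)/def2-SVP, geometries and harmonic frequencies too, as an ideal gas at 298.15 K and 1 atm. Three terms lead from the electronic barrier to the free energy of activation: zero-point energy, thermal enthalpy, and minus the temperature times the entropy, each as a change. This step's barrier: 59.4 kcal/mol in electronic energy, 55.7 kcal/mol in free energy; the correction is -3.7 kcal/mol. 76 of this class's steps give a median correction of -3.2 kcal/mol; their middle four fifths span -4.3 kcal/mol to -2.5 kcal/mol; the step told here lies inside that range. To estimate a further step of this class, take 3.2 kcal/mol off its electronic barrier and expect to be within 1.1 kcal/mol, as for at least four in five counted steps. Checked on this step itself: 56.2 kcal/mol from the rule, 55.7 kcal/mol from the calculation, a distance of 0.5 kcal/mol, inside the margin.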